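A: How high is the barrier to joining the nitrogen of the propylamine to the chlorine-bearing ring carbon of this substrate? Here is the step as drawn: `n1c([c:3]([Cl:9])nc(-c2oc(nn2)C)c1N)N1CCN(C2CCN(CC2)Cc2ccc(cc2)Cl)[C@H](C1)CC.C(C)C[NH2:1]>>[c:3]1(nc(c(N)nc1N1CCN(C2CCN(CC2)Cc2ccc(Cl)cc2)[C@@H](CC)C1)-c1nnc(C)o1)[NH2+:1]CCC.[Cl-:9]`

B: Which bonds have to change?

A: C3-N1 forms and C3-Cl9 breaks. In kind, the step is an attack of a neutral amine on a chlorine-bearing heteroaryl carbon.

B: What stands around the reacting atoms?

A: The substrate has a six-membered ring with two ring nitrogens. C3 is bonded to Cl9, to a ring nitrogen and to the ring carbon that bears a piperazine nitrogen. The two remaining ring carbons carry an amino group and a methyl-bearing oxadiazole. N1 is neutral in the reactants, with two hydrogens and a propyl chain. In the products it bears the same groups, plus C3 and a positive charge, and Cl9 is a chloride ion.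

B: How long are the two bonds at the transition state?

A: The breaking bond shows a C3-Cl9 distance of 1.74 Å at the path's reactant end and a C3-Cl9 distance of 1.96 Å in the transition structure. The new bond shows a C3-N1 length of 1.86 Å at the transition state and a C3-N1 distance of 1.46 Å at the product end.

B: Lengths of two different bonds are hard to set side by side. Is there a second measure?

A: There is, and here GFN2-xTB yielded the Wiberg bond orders and the charges.

B: On that measure, how far has each bond changed at the transition state?

A: The computation shows a C3-N1 bond order of 0.43 at the transition state and a C3-Cl9 bond order of 0.70.

B: Which partner gives electrons?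

A: The propylamine has given up charge at the saddle point, and the substrate has taken up charge at the saddle point.

B: Now the energy. What is it based on?

A: The zero is the complex of both partners, with gas-phase free energy (Grimme's treatment of low modes, at 298 K and 1 atm), unless said otherwise. Behind energies and structures stands a neural network potential named OrbMol v2.

B: Then how high is the climb, and what does the whole step come to?

A: The calculation finds a barrier that comes to 34.3 kcal/mol. For the whole step, the computed figure is a -10.1 kcal/mol reaction energy from the first minimum to the last, with the products together as an ion pair. The barrier comes from a single starting conformer. The potential was trained to match ωB97M-V/def2-TZVPD. A fit to DFT on similar steps lowered the energy of the saddle point by three tenths of a kcal/mol.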